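`Clc1ccc(-c2cc[c:9]([N+:2]#[C-:5])cc2)cc1`

The ring carbon C9 carries an isocyano group, bonded through its nitrogen N2, and the terminal carbon C5 of that group is bonded to N2 alone. As drawn, N2 has a formal positive charge and C5 a formal negative charge. Para to C9, the ring bears a second ring, which has a chlorine at its own para position. The reaction as drawn is `Clc1ccc(-c2cc[c:9]([N+:2]#[C-:5])cc2)cc1>>Clc1ccc(-c2cc[c:9]([C:5]#[N:2])cc2)cc1`. The step drawn here, read from left to right, is a rearrangement of an isocyanide to a nitrile. One bond forms, C9-C5, and one breaks, C9-N2, while N2 and C5 remain bonded to each other. In the product, C5 sits on C9 and N2 is the terminal atom of a cyano group. Charges are IAO charges and bond orders are Wiberg bond orders in the IAO basis, at B3LYP-D3(BJ)/def2-SVP.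

The forecaster pictured C9 bridged between N2 and C5. The forecaster reasoned that conjugation with the ring would strengthen the bond between C9 and N2. A shift of C9 away from a positively charged nitrogen and onto the terminal carbon was thought to set the height of the barrier. The forecaster judged the remote chlorine to have a negligible effect on that barrier. At the saddle point, the forming bond was expected to remain long, with C9 roughly equidistant from C5 and N2. The breaking bond should stretch too, and its strength was expected to resist that stretching. The forecaster concluded from fractional changes in bond order that C9-N2 would be further along than C9-C5.

The calculation starts from C9-N2 measuring 1.38 Å at the reactant end of the path. The optimised saddle point has lengths of 1.63 Å for C9-C5 and 1.79 Å for C9-N2 at the transition state. The path ends with C9-C5 measuring 1.43 Å at the product end of the path. For the forming bond, the blind forecast of 1.85 Å for C9-C5 at the transition state is 0.22 Å longer than the calculated value. The forecast of 1.75 Å for C9-N2 is 0.04 Å shorter than the calculated value and counts as a hit.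

How far has each bond changed at the saddle point? The bond orders there are C9-C5 with a bond order of 0.70 and C9-N2 with a bond order of 0.44. In terms of progress, C9-C5 has covered 63% of the way to its product bond order, and C9-N2 has covered 60% of the way to its product bond order. Across both bonds, the saddle point shows a synchronicity of 0.97 at the transition state. The blind forecast that C9-N2 would be further along than C9-C5 at the transition state stays open: the calculation does not settle it. Along the reaction coordinate, the transition state is late, and the path runs in one stage.

How high is the climb to this point? Unless something else is named, an energy here is a free energy (harmonic, 1 atm) at ωB97M-V/def2-TZVP on geometries from B3LYP-D3(BJ)/def2-SVP in the gas phase, and a barrier is counted from the reactant at its lowest located minimum. The calculation gives a 35.4 kcal/mol barrier in free energy (harmonic, 1 atm) above the reactant at its lowest located minimum at ωB97M-V/def2-TZVP//B3LYP-D3(BJ)/def2-SVP in the gas phase. The blind forecast of 38.0 kcal/mol for the barrier in free energy (harmonic, 1 atm) above the reactant at its lowest located minimum at ωB97M-V/def2-TZVP//B3LYP-D3(BJ)/def2-SVP in the gas phase lies 2.6 kcal/mol over the calculated value. Where does the step end? The two sides are separated by a -19.3 kcal/mol reaction energy in free energy (harmonic, 1 atm) between the separate, relaxed molecules of the two sides at ωB97M-V/def2-TZVP//B3LYP-D3(BJ)/def2-SVP in the gas phase.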